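Reading the drawn step `c1coc([Se:5]c2ncco2)n1.C[C:6](=[O:3])[O:2][OH:9]>>c1coc([Se:5](c2ncco2)=[O:9])n1.C[C:6]([OH:3])=[O:2]` from left to right, Se5-O9 and H9-O3 are the new bonds, while O9-H9 and O9-O2 are lost. Oxygen O9 passes from the peracid to selenium, and H9 moves from O9 to O3, the carbonyl oxygen of the peracid. In the same step C6-O3 drops to a single bond and O2-C6 rises to a double bond. The two five-membered rings appear unchanged on both sides.

The step drawn here, read from left to right, is an oxidation of a selenide to the selenoxide by a peracid.

What is the height of the saddle point between these two ends? When one saddle point can be quoted in several ways, which number carries the name of the barrier? Does the kind of energy change the figure, and in which direction?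

To begin with a reference, what follows is electronic energy at ωB97M-V/def2-TZVP on geometries from B3LYP-D3(BJ)/def2-SVP in the gas phase, with each barrier counted from the separated molecules, wherever nothing else is named. On that footing the step faces a barrier that comes to 23.6 kcal/mol in electronic energy above the separated molecules at ωB97M-V/def2-TZVP//B3LYP-D3(BJ)/def2-SVP in the gas phase.

The bare electronic energy is the starting point of the series. Zero-point energy is the vibrational energy that a molecule retains even in its lowest quantum state. With this term the step faces a barrier that comes to 22.7 kcal/mol in electronic energy with zero-point energy above the separated molecules at ωB97M-V/def2-TZVP//B3LYP-D3(BJ)/def2-SVP in the gas phase. At B3LYP-D3(BJ)/def2-SVP in the gas phase, electronic energy with zero-point energy in place of electronic energy moves the barrier, counted from the separated molecules, by 0.9 kcal/mol: the two values count as about the same.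

Enthalpy comes next, at a barrier that comes to 23.0 kcal/mol in enthalpy above the separated molecules at ωB97M-V/def2-TZVP//B3LYP-D3(BJ)/def2-SVP in the gas phase. At B3LYP-D3(BJ)/def2-SVP in the gas phase, enthalpy in place of electronic energy moves the barrier, counted from the separated molecules, by 0.6 kcal/mol: the two values count as about the same.

Free energy is the next kind, and its harmonic form gives a barrier that comes to 33.3 kcal/mol in free energy (harmonic, 1 atm) above the separated molecules at ωB97M-V/def2-TZVP//B3LYP-D3(BJ)/def2-SVP in the gas phase. At B3LYP-D3(BJ)/def2-SVP in the gas phase, free energy (harmonic, 1 atm) in place of electronic energy raises the barrier, counted from the separated molecules, by 9.7 kcal/mol.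

How do the low modes enter? Treated after Grimme, they lead to a barrier that comes to 35.3 kcal/mol in free energy (low modes after Grimme, 1 atm) above the separated molecules at ωB97M-V/def2-TZVP//B3LYP-D3(BJ)/def2-SVP in the gas phase. At B3LYP-D3(BJ)/def2-SVP in the gas phase, free energy (low modes after Grimme, 1 atm) in place of electronic energy raises the barrier, counted from the separated molecules, by 11.7 kcal/mol.

What remains is the standard state. With the other standard state, the harmonic treatment stands at a barrier that comes to 31.4 kcal/mol in free energy (harmonic, 1 M) above the separated molecules at ωB97M-V/def2-TZVP//B3LYP-D3(BJ)/def2-SVP in the gas phase. The treatment after Grimme there comes out as a barrier that comes to 33.4 kcal/mol in free energy (low modes after Grimme, 1 M) above the separated molecules at ωB97M-V/def2-TZVP//B3LYP-D3(BJ)/def2-SVP in the gas phase. All of these figures describe one and the same saddle point.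

Where does the step lead? The path has a reaction energy of -25.6 kcal/mol in electronic energy between the minima at the two ends of the path at B3LYP-D3(BJ)/def2-SVP in the gas phase. It also has a reaction energy of -28.1 kcal/mol in electronic energy between the minima at the two ends of the path at ωB97M-V/def2-TZVP//B3LYP-D3(BJ)/def2-SVP in the gas phase.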